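The forecaster could see the two drawn structures, the list of bonds that change, the method and the medium. It could see no geometry of the saddle point and no energy.

The reactant is `C/[C:4](N)=[CH:9]/C[CH2:8][CH:6]=O` and the product is `C[C:4](N)([CH:6]=O)[CH:9]1C[CH2:8]1`. In the reactant C4 carries a methyl group and an amino group and is drawn with a double bond to C9. From C9 a chain of two methylene groups runs to the aldehyde carbon C6, and C8 is the methylene next to C6. In the product C6 sits on C4, and C8 and C9 belong to a three-membered ring. Between the two drawings C8-C6 breaks, C4-C6 forms and C8-C9 forms, while C4-C9 drops to a single bond. The four reacting atoms make a ring of four at the saddle point.

From these drawings the forecaster reasoned that the formyl group would have to sit between C8 and C4 while C8 would reach for C9. It judged this to be a shift with poor orbital overlap, and it expected the climb to be well above that of ordinary additions. The forecaster thought the amino group would help by making C4 nucleophilic toward the formyl carbon, mistaking C4 for the nucleophilic carbon of the enamine, which is C9. It thought the carbonyl group would help too by weakening C8-C6, and it expected neither effect to change the general size of the barrier. The forecaster expected reactant and product to lie close in energy. On that ground it expected a central transition state. Both forming bonds should be long in its view, with C4-C6 expected to be the shorter of the two.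

Now to the geometry of the calculation. The saddle point shows C8-C9 at 1.95 Å and C4-C6 at 1.73 Å and C8-C6 at 1.89 Å at the transition state. For what follows, the bond orders are of Wiberg's kind, in the IAO basis and the charges are IAO charges, at B3LYP-D3(BJ)/def2-SVP on the data set's geometries. On how far the forming bonds have come: C4-C6 stands at 71% of its change in bond order at the transition state, and C8-C9 stands at 32% of its change in bond order. For the breaking bond, C8-C6 stands at 41% of its change in bond order. Over the set, on average the three forming and breaking bonds stand at 48% of their change in bond order. The former double bond shows a C4-C9 bond order of 1.12.

Next the heights. Here energies are given in electronic energy at B3LYP-D3/TZVP in the gas phase, unless something else is named, and a barrier is counted from the reactant as the data set optimised it on its own. The energies are the RGD1 data set's own, at B3LYP-D3/TZVP; the set assigned the saddle point to this reaction with a trained classifier and reports no path followed from it at a DFT level; bond orders and charges are ours, at B3LYP-D3(BJ)/def2-SVP on the data set's geometries. The calculation gives a barrier of 79.4 kcal/mol in electronic energy at B3LYP-D3/TZVP in the gas phase (above the reactant as the data set optimised it on its own). Between the two sides it gives a reaction energy of 17.0 kcal/mol in electronic energy at B3LYP-D3/TZVP in the gas phase (between the molecules of the two sides, each as the data set optimised it on its own). At this level the calculation puts the product further above the reactant than the forecast of close energies suggested. For the way back it gives a 62.4 kcal/mol reverse barrier in electronic energy at B3LYP-D3/TZVP in the gas phase (above the product as the data set optimised it on its own).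

That leaves the verdicts, item by item. On the position of the saddle point: the blind forecast that the transition state would be central holds: the saddle point is central. On the ring-closing bond: the blind forecast of 2.22 Å for C8-C9 at the transition state is 0.27 Å longer than the calculated value. On the bond to the formyl carbon: the forecast of 2.15 Å for C4-C6 is 0.42 Å longer than the calculated value. On the height: the blind forecast of 55.0 kcal/mol for the barrier in electronic energy at B3LYP-D3/TZVP in the gas phase (above the reactant as the data set optimised it on its own) lies 24.4 kcal/mol under the calculated value.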